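Start at the reactant end of the path, where every bond is still as drawn and the molecule is an open chain hanging off a pyridine ring. The whole step, with the reacting atoms numbered, is `C[C:3]#[N+:7][N-:2]/[C:4](C)=[N:9]/c1cccnc1>>C[c:3]1[n:7][n:2][c:4](C)[n:9]1-c1cccnc1`. The step drawn here, read from left to right, is a ring closure of an N-imidoyl nitrile imine to a 4H-1,2,4-triazole.

I read the starting material the way I read any scheme, one atom at a time from the left. A methyl group sits on C3, and C3 is drawn with a triple bond to N7. N7 carries a formal plus charge. Its neighbour N2 carries a formal minus charge, and the molecule as a whole is neutral. N2 is joined by a single bond to C4. C4 carries a second methyl group and is drawn with a double bond to N9. N9 carries the pyridine ring, attached through a ring carbon two bonds away from the pyridine nitrogen. The bonds inside that pyridine ring are drawn alike on both sides of the arrow.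

Now the other side of the arrow. The product `C[c:3]1[n:7][n:2][c:4](C)[n:9]1-c1cccnc1` holds a five-membered ring, with the pyridine ring attached to it. Going round the new ring, the atoms are C3, N7, N2, C4 and N9, and no formal charges remain on them.

Laying the two drawings side by side tells me what has to happen. Along the chain the atoms run C3, N7, N2, C4, N9, so C3 and N9 are the two ends of that run, and a bond between them closes the ring. C3-N9 forms, and it is the one new bond in the drawing. No bond breaks. The remaining changes are changes of bond type along the chain. N2-C4 gains double-bond character. C4-N9 drops to a single bond. C3-N7 is drawn as a triple bond in the reactant and as a ring bond in the product. C3 keeps its methyl group and N9 keeps the pyridine ring, which leaves that ring on a nitrogen flanked by the two methyl-bearing carbons, C3 and C4.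

How far a bond has come means the share that it has made of its change in Wiberg bond order between the path's two ends; energies are electronic, at B3LYP-D3(BJ)/def2-SVP, in the gas phase, counted from the minimum at the reactant end of the path. 5.2 kcal/mol is the barrier, -50.0 kcal/mol the reaction energy. The saddle point has C3-N9 at 2.47 Å (bond order 0.17). There the forming bond has come 11% of its way; in its class, 39 steps computed alike, the median is 11% and eight of ten lie between 10% and 12%: this step lies at that median. Cut in two at their median reaction energy, -50.8 kcal/mol, these steps stand so: the more downhill half has its saddle points at a median of 11%, the other half at 11%: within a point of each other: in this class the two halves do not part; this step is of the less downhill half. The 167 classes computed alike, cut in three by their median reaction energies: in the most downhill third (-107.9 kcal/mol to -35.0 kcal/mol) the classes' saddle points lie at a median of 26%, in the middle third at 39%, in the third at the uphill end (-7.8 kcal/mol to +38.4 kcal/mol) at 51%; this step's class, at -50.8 kcal/mol, is of the first third; for related steps textbooks know this direction, the more downhill the earlier the saddle point, as the Hammond postulate. On a next step of this step's class allow for one point to either side of the class's median: eight of ten or more of its steps lie within that. B3LYP-D3(BJ)/def2-SVP puts this step's reaction energy too high: on the same geometries ωB97M-V/def2-TZVP gives -57.5 kcal/mol. At ωB97M-V/def2-TZVP the median reaction energy for this step's class would be about -59 kcal/mol in place of -50.8 kcal/mol.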